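`Clc1cccc(-c2cc[c:2]([N:7]=[N+:9]=[N-:5])[n:4]c2)c1`

C2 carries the azide group, a chain of three nitrogen atoms: N7 sits on C2, then comes N9, then the end atom N5. Next to C2 in the ring stands N4, the ring nitrogen. As drawn, N9 bears a positive formal charge and N5 a negative one. The molecule has two six-membered rings joined by a single bond, and one of them carries a chlorine atom. The other ring holds C2 and N4, and the chlorophenyl group stands on its carbon across from C2. The reaction as drawn is `Clc1cccc(-c2cc[c:2]([N:7]=[N+:9]=[N-:5])[n:4]c2)c1>>Clc1cccc(-c2cc[c:2]3[n:7][n:9][n:5][n:4]3c2)c1`. The step drawn here, read from left to right, is an azide-tetrazole ring closure.

Comparing the two sides, N4 and N5 have no bond between them on the left and one on the right. So N4-N5 forms, and it closes a ring through C2, N7 and N9. The product has a five-membered ring with four nitrogen atoms, fused to a six-membered ring. Both sides hold the same atoms, and the formal charges of the azide group are gone on the right.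

So one new bond joins two atoms of one molecule. Does this happen in one stage, or does the path stop at an intermediate on the way? The path runs in one stage.

From here on the calculation speaks. The level is B3LYP-D3(BJ)/def2-SVP in the gas phase and the energies are given in electronic energy, unless something else is named; a barrier is counted from the minimum at the reactant end of the path. Bond orders are Wiberg bond orders in the IAO basis. In the calculation, C2-N7 and N9-N5 also change their bond orders. The bond to look at on the path is N4-N5. 1% into the stretch of the path in which the bonds change, the electronic energy at B3LYP-D3(BJ)/def2-SVP in the gas phase stands at 14.1 kcal/mol above the minimum at the reactant end of the path; N4-N5 is 2.45 Å long (bond order 0.09).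

Where along that stretch does the transition state lie? The transition state comes at 48% of the stretch of the path in which the bonds change. Judged by how far the bond changes have come, the transition state is early.

How high is the climb to it? The climb comes out as a barrier of 20.8 kcal/mol in electronic energy above the minimum at the reactant end of the path at B3LYP-D3(BJ)/def2-SVP in the gas phase, with a barrier of 20.3 kcal/mol in electronic energy above the minimum at the reactant end of the path at ωB97M-V/def2-TZVP//B3LYP-D3(BJ)/def2-SVP in the gas phase beside it.

Now look again at N4-N5, the bond that closes the ring. 96% into the stretch of the path in which the bonds change, the electronic energy at B3LYP-D3(BJ)/def2-SVP in the gas phase stands at 7.2 kcal/mol above the minimum at the reactant end of the path; N4-N5 is 1.45 Å long (bond order 1.08). The point at 96% of that stretch is not the path's end: its energy stands 5.3 kcal/mol above the minimum at the product end of the path. The calculation gives a 1.9 kcal/mol reaction energy in electronic energy between the minima at the two ends of the path at B3LYP-D3(BJ)/def2-SVP in the gas phase. B3LYP-D3(BJ)/def2-SVP puts this step's reaction energy too high: on the same geometries ωB97M-V/def2-TZVP gives -4.0 kcal/mol. In electronic energy the step is therefore downhill, not uphill.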